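Let us put on the board what the forecaster could see, and what not. It had the two drawn structures, the list of bonds that change, the method and the medium. It had no energy, no length and no bond order. The reactant is `OC[C@H]1C=N1`, with labels `[C@@H]1([CH2:6][OH:7])[N:2]=[CH:4]1`: a three-membered ring that holds the double bond between N2 and C4, and on the third ring carbon a side chain made of C6, its hydrogen H6, the oxygen O7 and the hydroxyl hydrogen H7. The product is `O=C[C@H]1CN1`, with labels `[C@@H]1([CH:6]=[O:7])[NH:2][CH2:4]1`. Setting the two drawings side by side, C6-H6 breaks and O7-H7 breaks, C4-H6 forms and N2-H7 forms. C4-N2 drops to a single bond, and O7-C6 rises to a double bond. At the saddle point the reacting atoms form a ring of six: C6, O7, H7, N2, C4 and H6.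

Now the reasoning from the drawings alone. The forecaster reasoned that a neutral hydrogen transfer from the alcohol carbon to the imine carbon, with no metal and no charge to help, would require the carbon-hydrogen bond to be stretched a good deal. It reasoned that the transfer from oxygen to nitrogen would have to be coupled to that stretch, and it expected a barrier of the kind it associated with thermal transfers of two hydrogens. For H7, the forecaster argued that the hydroxyl hydrogen was already polarised toward the basic nitrogen. It expected H7 to sit roughly between the two heteroatoms, a little closer to oxygen than to nitrogen. On the look of the transition state, the forecaster thought that a large release of energy would pull the saddle point toward the reactant, and it thought that the need to stretch the carbon-hydrogen bond would push the other way. Its guess was that the transition state would be central.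

The energies at B97-D3/def2-mSVP are electronic energies in the gas phase, each side as the set optimised it: the energies and the saddle point come from the data set of Grambow, Pattanaik and Green, which checked that the motion of the imaginary mode fits the bonds that change and reports no path followed down from the saddle point. Ours, at B3LYP-D3(BJ)/def2-SVP on the set's geometries, are the bond orders (Wiberg, IAO basis), the IAO charges and any energy named at that level. The set lists the step the other way round, so the barrier at the set's level is counted from the set's energies of the saddle point and of the side told here as the reactant.

We begin with H7, the hydrogen between oxygen and nitrogen. On the oxygen side the optimised structures show an O7-H7 distance of 0.98 Å in the reactant and an O7-H7 distance of 1.77 Å at the transition state. The forecast of 1.15 Å for O7-H7 was 0.62 Å too short. On the nitrogen side we find an N2-H7 distance of 1.08 Å, to be set beside an N2-H7 distance of 1.03 Å in the product. For this second length, the blind forecast of 1.30 Å for N2-H7 at the transition state was 0.22 Å too long.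

Next the other hydrogen, H6, between the two carbons. The saddle point has a C6-H6 distance of 1.26 Å and a C4-H6 distance of 1.81 Å. The bond orders tell how much of each bond is there: the bond order of C6-H6 at the transition state, 0.66, is larger than that of O7-H7, 0.15, and the bond order of N2-H7 at the transition state, 0.74, is larger than that of C4-H6, 0.21. The two heavy-atom bonds of the six-membered ring show C4-N2 with a bond order of 1.37 at the transition state and O7-C6 with a bond order of 1.35.

How far has each bond come, as a share of its own change? For the pair around H7, O7-H7 has made 84% of its change in bond order, and N2-H7 has made 83% of its change in bond order. For the pair around H6, C6-H6 has made 29% of its change in bond order, and C4-H6 has made 22% of its change in bond order. Averaging over them, the four forming and breaking bonds have made 55% of their change in bond order on average. As to where the saddle point stands between the two sides, the blind forecast that the transition state would be central holds: the saddle point is central.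

The vibrational analysis at the saddle point gives a single imaginary frequency of 867i cm-1.

That leaves the energies. Between the two minima the calculation finds a reaction energy of -26.3 kcal/mol. For the way back there is a reverse barrier of 77.4 kcal/mol above the product. In the direction we have drawn, the step has a 51.1 kcal/mol barrier above the reactant. The blind forecast of 36.0 kcal/mol for the barrier was 15.1 kcal/mol too low.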